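`CC[C:3]#[N+:8][CH2-:7].C[C:5]#[C:4]c1cccc(C#N)c1`

Structures first. In the ylide partner, C3 carries an ethyl group and is triple-bonded to N8, which holds the formal positive charge. N8 in turn carries the methylene end C7, with the formal negative charge. In the alkyne, C5 bears a methyl group and C4 bears a phenyl ring, and that ring has a cyano group meta to the alkyne. The reaction as drawn: `CC[C:3]#[N+:8][CH2-:7].C[C:5]#[C:4]c1cccc(C#N)c1>>CC[C:3]1=[N:8][CH2:7][C:5](C)=[C:4]1c1cccc(C#N)c1`. Two bonds form, C3-C4 and C7-C5. The product has a five-membered ring holding C3, N8, C7, C5 and C4, with the ethyl group still on C3, the methyl group on C5 and the phenyl ring on C4.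

As drawn, from left to right, this step is a 1,3-dipolar cycloaddition of a nitrile ylide to an alkyne.

The saddle point and the minima on both sides were optimised at B3LYP-D3(BJ)/def2-SVP, and each other level in these notes is a single point on those geometries. Unless something else is named, an energy here is an electronic energy at B3LYP-D3(BJ)/def2-SVP in the gas phase and a barrier is counted from the separated molecules. Two things are open. What does each other level do to the barrier of this one saddle point? And what barrier does each level give?

Shifts come first. What does the dispersion term do here? At B3LYP-D3(BJ)/def2-SVP, in electronic energy, the D3(BJ) dispersion term lowers the barrier, counted from the separated molecules, by 8.2 kcal/mol. Next, the basis set alone is changed. In electronic energy in the gas phase, the change from B3LYP-D3(BJ)/def2-SVP to B3LYP-D3(BJ)/def2-TZVP//B3LYP-D3(BJ)/def2-SVP raises the barrier, counted from the separated molecules, by 1.7 kcal/mol. Then a different functional on that same basis set. In electronic energy in the gas phase, the change from B3LYP-D3(BJ)/def2-SVP to M06-2X/def2-TZVP//B3LYP-D3(BJ)/def2-SVP raises the barrier, counted from the separated molecules, by 3.7 kcal/mol. Another one on that basis set. In electronic energy in the gas phase, the change from B3LYP-D3(BJ)/def2-SVP to PBE0-D3(BJ)/def2-TZVP//B3LYP-D3(BJ)/def2-SVP moves the barrier, counted from the separated molecules, by 0.3 kcal/mol: the two values count as about the same. The last level returns to the basis set of the optimisation. In electronic energy in the gas phase, the change from B3LYP-D3(BJ)/def2-SVP to ωB97X-D/def2-SVP//B3LYP-D3(BJ)/def2-SVP raises the barrier, counted from the separated molecules, by 2.5 kcal/mol.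

And the barriers themselves, in the same order of levels? With the saddle point and the minima on both sides kept as optimised at B3LYP-D3(BJ)/def2-SVP, the barrier in electronic energy above the separated molecules in the gas phase comes to 5.0 kcal/mol at B3LYP-D3(BJ)/def2-SVP, 13.2 kcal/mol at B3LYP/def2-SVP, 6.7 kcal/mol at B3LYP-D3(BJ)/def2-TZVP, 8.7 kcal/mol at M06-2X/def2-TZVP, 5.3 kcal/mol at PBE0-D3(BJ)/def2-TZVP and 7.5 kcal/mol at ωB97X-D/def2-SVP.

Now the whole step, from the separated molecules to the ring product, again level by level. The calculation starts with a reaction energy of -90.1 kcal/mol between the separate, relaxed molecules of the two sides, in electronic energy at B3LYP-D3(BJ)/def2-SVP in the gas phase. With the dispersion term left out, the entry is a reaction energy of -80.6 kcal/mol between the separate, relaxed molecules of the two sides, in electronic energy at B3LYP/def2-SVP//B3LYP-D3(BJ)/def2-SVP in the gas phase. Next comes a reaction energy of -84.7 kcal/mol between the separate, relaxed molecules of the two sides, in electronic energy at B3LYP-D3(BJ)/def2-TZVP//B3LYP-D3(BJ)/def2-SVP in the gas phase. The first of the other functionals has a reaction energy of -89.1 kcal/mol between the separate, relaxed molecules of the two sides, in electronic energy at M06-2X/def2-TZVP//B3LYP-D3(BJ)/def2-SVP in the gas phase. The second has a reaction energy of -96.6 kcal/mol between the separate, relaxed molecules of the two sides, in electronic energy at PBE0-D3(BJ)/def2-TZVP//B3LYP-D3(BJ)/def2-SVP in the gas phase. Closing the list is a reaction energy of -98.9 kcal/mol between the separate, relaxed molecules of the two sides, in electronic energy at ωB97X-D/def2-SVP//B3LYP-D3(BJ)/def2-SVP in the gas phase.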